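`C=CC[N+:8](=[CH2:7])[O-:3].CO/[CH:4]=[CH:5]/C>>C=CC[N:8]1[CH2:7][C@@H:4](OC)[C@H:5](C)[O:3]1`

`C=CC[N+:8](=[CH2:7])[O-:3].C/[CH:5]=[CH:4]/CO>>C=CC[N:8]1[CH2:7][C@@H:4](CO)[C@H:5](C)[O:3]1`

The two reactions drawn here belong to one class: read from left to right, each is a 1,3-dipolar cycloaddition of a nitrone to an alkene.

Both reactions start from the same nitrone, `C=CC[N+:8](=[CH2:7])[O-:3]`. Its C7 is a plain methylene end, double-bonded to N8; N8 carries the positive charge and an allyl group, and O3 carries the negative charge. The allyl group's own alkene takes no part in either drawing. The other partner in each case is an open-chain alkene with a double bond between C4 and C5 and a methyl group on C5.

In both reactions C7-C4 forms and O3-C5 forms, two new bonds. C7-N8 drops to a single bond, and C4-C5 drops to a single bond. No bond breaks in the drawing.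

The one change is the group on C4, an atom that gains a bond. The methoxy member has a methoxy group there, its oxygen bonded straight to C4. The hydroxymethyl member has a hydroxymethyl group there: a methylene carbon stands between C4 and the hydroxyl oxygen.

Each product is a saturated five-membered ring, an isoxazolidine, running N8, C7, C4, C5, O3 and back to N8. It keeps the allyl group on N8, the methyl group on C5 and the varied group on C4.

Gaps of 1.0 kcal/mol or less are left uncalled; the numbers compared are barriers at B3LYP-D3(BJ)/def2-SVP in the gas phase; one set of geometries, from B3LYP-D3(BJ)/def2-SVP, serves both kinds of energy, and the harmonic frequencies come from there too; a barrier means, for both members, the height above the separated molecules; for the free energies every molecule counts as an ideal gas at 1 atm and 298.15 K; at the saddle point the two molecules move as one: of two molecules' translation and rotation only one molecule's is left, and the free energy counts that loss where the electronic energy does not. The members are compared by their endo transition states, and the exo ones are left out. Endo and exo go by the alkene's methyl group here, and not by the group that is varied.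

The methoxy member comes to a barrier of 13.9 kcal/mol in electronic energy, the hydroxymethyl member to one of 8.0 kcal/mol: the two lie 5.9 kcal/mol apart, and the hydroxymethyl member has the lower barrier.

The methoxy member's barrier stands at 28.0 kcal/mol and the hydroxymethyl member's at 22.4 kcal/mol in free energy; between the two lies a gap of 5.6 kcal/mol, the hydroxymethyl member being the lower.

Going from electronic energy to free energy, the barrier of the methoxy member moves by +14.1 kcal/mol, that of the hydroxymethyl member by +14.4 kcal/mol: the gap (the hydroxymethyl member's barrier less the methoxy member's) goes from -5.9 kcal/mol to -5.6 kcal/mol and so moves by 0.3 kcal/mol.

For the 161 pairs counted in this class, which 208 reactions make up, the same change of the kind of energy moves a barrier by 14.5 kcal/mol in the median and a pair's gap by 0.5 kcal/mol, sizes without sign; eight of ten gaps move by 0.8 kcal/mol or less; of the 97 pairs whose gap is called in electronic energy, the order in free energy is the same in 80, the reverse in none and too close to call in 17; the count takes in this pair too.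

Turning to a further pair of the class, the gap in free energy is usually found within 0.8 kcal/mol of the gap in electronic energy; the barriers themselves move at least twice as far: 14.5 kcal/mol in the median against 0.5 kcal/mol; none of these numbers says how accurate the harmonic treatment is.

Here the gap moves by 0.3 kcal/mol, which is within the allowance of 0.8 kcal/mol; the order of the two holds, with the hydroxymethyl member the lower in electronic energy as in free energy.

How often such an estimate holds was counted on some computed cases of the class; for further cases it may hold less often.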